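Let us start with what is drawn. One partner is `CC(=O)[N-:1][N+:6](C)=[CH2:5]`. Its N1 carries the formal negative charge and an acetyl group, N6 carries the formal positive charge and a methyl group, and C5 is a bare methylene end. The other partner is `C/[CH:2]=[CH:7]/C=O`, where C2 bears a methyl group and C7 bears the aldehyde group. The product is `CC(=O)[N:1]1[N:6](C)[CH2:5][C@@H:7](C=O)[C@@H:2]1C`, a ring of five atoms holding both nitrogens.

Reading the two sides against each other, C5-C7 forms and N1-C2 forms. C5-N6 drops to a single bond, and C7-C2 drops to a single bond. The saddle point that we located is the exo one, with the enal s-trans.

Now, what do we mean when we say the barrier of this step? How high is it, from where do we count it, and what do other levels make of the same geometries? We need a convention before any value goes on the board: energies are given in electronic energy at ωB97M-V/def2-TZVP//B3LYP-D3(BJ)/def2-SVP in the gas phase, unless something else is named, and a barrier is counted from the separated molecules.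

In that convention the calculation gives a 9.5 kcal/mol barrier in electronic energy above the separated molecules at ωB97M-V/def2-TZVP//B3LYP-D3(BJ)/def2-SVP in the gas phase.

From where else can we count? With the other starting point, the same saddle point stands for a 14.1 kcal/mol barrier in electronic energy above the complex of the two partners at ωB97M-V/def2-TZVP//B3LYP-D3(BJ)/def2-SVP in the gas phase.

How do the two zeros lie at the geometry's own level? Here counted from the complex of the two partners the barrier in electronic energy at B3LYP-D3(BJ)/def2-SVP in the gas phase is 6.6 kcal/mol higher than counted from the separated molecules. One caution: in a basis of this size each partner borrows the other's basis functions once the two are close, which lowers the complex and the transition state by a few kcal/mol against the separated molecules (basis-set superposition).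

Next we keep the geometries and change the level. Side by side, with the saddle point and the minima on both sides kept as optimised at B3LYP-D3(BJ)/def2-SVP, the barrier in electronic energy above the separated molecules in the gas phase comes to 4.4 kcal/mol at B3LYP-D3(BJ)/def2-SVP, 8.4 kcal/mol at B3LYP-D3(BJ)/def2-TZVP, 6.7 kcal/mol at PBE0-D3(BJ)/def2-TZVP, 6.5 kcal/mol at ωB97X-D/def2-SVP and 9.5 kcal/mol at ωB97M-V/def2-TZVP.

We can also write these as shifts. For the same functional, set against B3LYP-D3(BJ)/def2-SVP, B3LYP-D3(BJ)/def2-TZVP//B3LYP-D3(BJ)/def2-SVP raises the barrier, counted from the separated molecules, by 4.0 kcal/mol, both in electronic energy in the gas phase. For the second functional, set against B3LYP-D3(BJ)/def2-SVP, PBE0-D3(BJ)/def2-TZVP//B3LYP-D3(BJ)/def2-SVP raises the barrier, counted from the separated molecules, by 2.2 kcal/mol, both in electronic energy in the gas phase. For the third, set against B3LYP-D3(BJ)/def2-SVP, ωB97X-D/def2-SVP//B3LYP-D3(BJ)/def2-SVP raises the barrier, counted from the separated molecules, by 2.1 kcal/mol, both in electronic energy in the gas phase.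

That leaves the medium around the molecules. In the first continuum, going from the gas phase to a conductor-like polarizable continuum model of toluene at B3LYP-D3(BJ)/def2-SVP, in electronic energy, moves the barrier, counted from the separated molecules, by 0.7 kcal/mol, which counts as about the same. In the second, going from the gas phase to a conductor-like polarizable continuum model of acetonitrile at B3LYP-D3(BJ)/def2-SVP, in electronic energy, raises the barrier, counted from the separated molecules, by 1.4 kcal/mol.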